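`C=[C-:9]/[NH+:1]=[N:4]\[CH2:5][N:8](C)C`

A: Two bonds carry this step. N8-C9 forms and N8-C5 breaks. The dimethylamino nitrogen N8 leaves the methylene carbon C5 and ends up on C9.

B: Show me the reactant, with labels.

A: It is `C=[C-:9]/[NH+:1]=[N:4]\[CH2:5][N:8](C)C`. C9 is drawn with the negative charge and its neighbour N1 with the positive one. The chain runs from C9 through N1 and N4 to C5, and C5 holds N8.

B: And the product?

A: It is `C=[C:9]([N:8](C)C)[NH:1][N:4]=[CH2:5]`. Both formal charges are gone. C5 is now a terminal methylene carbon, joined to N4 alone, and C5-N4 rises to a double bond in the drawing, while N1-N4 drops to a single bond. N1 keeps its hydrogen throughout.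

B: So C9, N1, N4, C5 and N8 are the atoms involved. What shape do they take at the saddle point?

A: There the reacting atoms form a ring of five atoms. The saddle point and the minima on both sides of it were optimised at B3LYP-D3(BJ)/def2-SVP. Every other level is a single point on those geometries.

B: Then my questions are these. How high is the barrier at the level of the geometries? What do the other levels give for it? How much does the number move from one level to the next?

A: A convention comes before any energy: unless something else is named, an energy here is an electronic energy at B3LYP-D3(BJ)/def2-SVP in the gas phase, and a barrier is counted from the minimum at the reactant end of the path.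

B: Fine. Begin with the level of the geometries.

A: For the migration of N8 the calculation gives a barrier of 9.3 kcal/mol in electronic energy above the minimum at the reactant end of the path at B3LYP-D3(BJ)/def2-SVP in the gas phase.

B: Now the same functional with the correction term left out.

A: There the calculation gives a barrier of 11.5 kcal/mol in electronic energy above the minimum at the reactant end of the path at B3LYP/def2-SVP//B3LYP-D3(BJ)/def2-SVP in the gas phase.

B: And the other functional, with its own basis set?

A: That one yields a barrier of 6.7 kcal/mol in electronic energy above the minimum at the reactant end of the path at ωB97M-V/def2-TZVP//B3LYP-D3(BJ)/def2-SVP in the gas phase.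

B: What about the reaction energies, in the same order of levels?

A: At the level of the geometries the calculation gives a reaction energy of -49.3 kcal/mol in electronic energy between the minima at the two ends of the path at B3LYP-D3(BJ)/def2-SVP in the gas phase. The next level gives a reaction energy of -48.3 kcal/mol in electronic energy between the minima at the two ends of the path at B3LYP/def2-SVP//B3LYP-D3(BJ)/def2-SVP in the gas phase. The third gives a reaction energy of -51.4 kcal/mol in electronic energy between the minima at the two ends of the path at ωB97M-V/def2-TZVP//B3LYP-D3(BJ)/def2-SVP in the gas phase.

B: Now the shifts of the barrier against the level of the geometries. Which way does each one go?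

A: According to the calculation, going from B3LYP-D3(BJ)/def2-SVP to B3LYP/def2-SVP//B3LYP-D3(BJ)/def2-SVP, in electronic energy in the gas phase, raises the barrier, counted from the minimum at the reactant end of the path, by 2.2 kcal/mol.

B: And the remaining level?

A: According to the calculation, going from B3LYP-D3(BJ)/def2-SVP to ωB97M-V/def2-TZVP//B3LYP-D3(BJ)/def2-SVP, in electronic energy in the gas phase, lowers the barrier, counted from the minimum at the reactant end of the path, by 2.6 kcal/mol.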